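`C[S@+:7]([CH2-:6])[CH2:5][CH:1](c1ccco1)c1ccco1`

Question: which bonds change in this step of a sulfonium ylide, and how is its barrier corrected?

Answer: two furan rings and the hydrogen H1 sit on C1, and next to C1 stands the methylene carbon C5, bonded to the sulfonium sulfur S7, in the step drawn as `C[S@+:7]([CH2-:6])[CH2:5][CH:1](c1ccco1)c1ccco1>>C[S:7][CH3:6].c1coc([C:1](c2ccco2)=[CH2:5])c1`. The step drawn here, read from left to right, is an alpha',beta elimination of a free sulfonium ylide over five centres, the ylide carbon taking the beta hydrogen, giving an alkene and a sulfide.

Each furan ring has five members, one of them oxygen, and is joined to C1 through the ring carbon beside that oxygen. C1 bears four groups: H1, the two furan rings and C5. S7 is a stereocentre as drawn; it carries the formal positive charge and three groups, namely a methyl group, C5 and C6. C6 is the ylide carbon, with the formal negative charge and two hydrogens, and C5 also has two hydrogens. C1 and C6 share no bond in the reactant; the chain between them runs through C5 and S7. Two bonds break, H1-C1 and C5-S7, and one forms, H1-C6. At the saddle point the reacting atoms C1, C5, S7, C6 and H1 form a ring of five atoms. The step yields two neutral molecules. In the sulfide, C6 is a methyl carbon bearing the former H1 and neutral S7 has two methyl groups. In the alkene, C1-C5 rises to a double bond, with C1 bearing the two furan rings and C5 a terminal methylene.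

B3LYP-D3(BJ)/def2-SVP, gas phase, for energies, geometries and harmonic frequencies alike; in this class one molecule passes through the saddle point, and both barriers count from the reactant at its lowest located minimum. At absolute zero the vibrations still hold energy, the zero-point energy; its change up to the saddle point corrects the electronic barrier. A correction of -2.1 kcal/mol leads from this step's barrier of 4.0 kcal/mol in electronic energy to 1.9 kcal/mol with zero-point energy. Four in five of 62 counted steps of the class show a correction from -2.4 kcal/mol to -1.9 kcal/mol, median -2.2 kcal/mol; this step's correction lies inside that range. To estimate a further step of this class, take 2.2 kcal/mol off its electronic barrier and expect to be within 0.3 kcal/mol, as for at least four in five counted steps. On this step the rule predicts 1.8 kcal/mol, the calculation finds 1.9 kcal/mol, 0.1 kcal/mol away, inside the margin.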